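In `C[C:2]([CH:7]=[CH2:9])=[CH2:8].C1CC[C:4](=[S:6])C1>>C[C:2]1=[CH:7][CH2:9][C:4]2(CCCC2)[S:6][CH2:8]1`, a methyl group sits on C2 of the diene `[CH2:9]=[CH:7][C:2](=[CH2:8])C`, next to the methylene end C8; the other methylene end, C9, has C7 beside it, and C7 bears one hydrogen. The second molecule, `[S:6]=[C:4]1CCCC1`, is a five-membered carbon ring with a sulfur atom double-bonded to one ring carbon. That ring carbon is C4 and the sulfur is S6; C4 bears no hydrogen, and S6 carries nothing beyond C4. As drawn, from left to right, this step is a hetero-Diels-Alder reaction of a diene with a thiocarbonyl compound.

Two bonds form. C9-C4 is a new carbon-carbon bond, joining a methylene end of the diene to the ring carbon of the thiocarbonyl group. C8-S6 is a new carbon-sulfur bond, joining the methylene end beside the methyl-bearing carbon to the sulfur. C4-S6 drops to a single bond. C2-C8 and C9-C7 each drop to a single bond. C7-C2 rises to a double bond, with the methyl group on one of its carbons and one hydrogen on the other. The product `C[C:2]1=[CH:7][CH2:9][C:4]2(CCCC2)[S:6][CH2:8]1` is a single molecule: a six-membered ring holding one sulfur atom, sharing one carbon with a five-membered carbon ring. The shared carbon is C4. In the new ring, sulfur stands between C4 and C8, and C2 lies one atom away from sulfur, through C8.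

For both reaction energies the reactant side's energy is taken off the product side's: a difference between the separate, relaxed molecules of the two sides; the level is B3LYP-D3(BJ)/def2-SVP in the gas phase, for geometries and harmonic frequencies too; throughout this class two molecules become one. The electronic reaction energy of this step, -37.4 kcal/mol, becomes -33.2 kcal/mol with zero-point energy: the correction amounts to +4.2 kcal/mol. Every vibration keeps some energy even at absolute zero, its zero-point energy, and the correction is the change of that energy; one molecule made from two has more vibrations than the two had together. Over all 30,156 computed steps in which two molecules become one, whatever their class, none larger than 28 non-hydrogen atoms, the median of the corrections is +4.5 kcal/mol and four in five fall between +3.4 kcal/mol and +5.6 kcal/mol; so the rule by the count of molecules reads, for a step of no known class: its electronic reaction energy plus 4.5 kcal/mol, with 1.1 kcal/mol as the margin. That margin comes from the classes counted, most of them cycloadditions, and holds less often outside them. For the 160 steps counted in this class alone the correction has a median of +3.9 kcal/mol and spans +3.1 kcal/mol to +4.7 kcal/mol in four cases of five; the step told here stands inside that range. To estimate the reaction energy with zero-point energy of a further step of this class, add 3.9 kcal/mol to its electronic reaction energy and allow a margin of 0.8 kcal/mol, and at least four in five of the counted corrections lie that near the median; the two margins come from how far the corrections scatter; the error of the level itself is in neither. For this step the estimate by the count of molecules is -32.9 kcal/mol, the computed value -33.2 kcal/mol: 0.3 kcal/mol away, inside the count's margin of 1.1 kcal/mol. The class's rule, worked likewise: -37.4 kcal/mol plus 3.9 kcal/mol gives -33.5 kcal/mol, and that lies 0.3 kcal/mol from the computed -33.2 kcal/mol, inside the class's margin of 0.8 kcal/mol; the two estimates are equally close.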